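Which groups sit at the reacting atoms of `CC[C:5]1([OH:7])[NH:9][C:2]1(C)N>>[H]/[N:9]=[C:5](/CC)[C:2](C)(N)[OH:7]`? C5 bears an ethyl group and the hydroxyl oxygen O7. Its neighbour C2 bears a methyl group and an amino group. N9 bridges these two carbons and bears one hydrogen. C2, C5, O7 and N9 are the atoms whose bonds change in this step. By its class are meant the steps of two public data sets, computed anew, that share its pattern of bonds formed, broken and changed in order between the same elements.

What kind of molecule is the reactant? `CC[C:5]1([OH:7])[NH:9][C:2]1(C)N` is an aziridine, a three-membered ring of two carbons and one nitrogen. Neither ring carbon bears a hydrogen. One ring carbon, C5, holds an oxygen and the ring nitrogen. The other, C2, holds two nitrogens: the ring nitrogen and that of the amino group.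

Which bonds change, and between which atoms? Two bonds break: C2-N9 and C5-O7. One new bond appears, C2-O7, and C5-N9 rises to a double bond. The hydroxyl oxygen keeps its hydrogen and changes carbon, passing from C5 to C2. The carbon-carbon bond of the ring stays in place, and the amino, methyl and ethyl groups stay on their carbons. At the saddle point the reacting atoms form a ring of four atoms.

What is new in the product? `[H]/[N:9]=[C:5](/CC)[C:2](C)(N)[OH:7]` is an open chain and an imine. Its nitrogen N9 is now bonded to C5 alone, by the double bond, and still bears its hydrogen. C2 now bears the hydroxyl group beside the amino and methyl groups, so one carbon holds both an oxygen and a nitrogen, as C5 did in the reactant.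

Electronic energies in the gas phase, barriers from the minimum at the reactant end of the path; both levels on geometries from B3LYP-D3(BJ)/def2-SVP.

This step's barrier is 45.0 kcal/mol at M06-2X/def2-TZVP and 41.3 kcal/mol at ωB97M-V/def2-TZVP: it moves by -3.7 kcal/mol. Among the 143 steps of its class computed alike the median move is -3.2 kcal/mol; between -3.8 kcal/mol and -2.0 kcal/mol lie eight of ten: this step lies inside that span. Add the class's median to a barrier at M06-2X/def2-TZVP: in eight of ten or more of these steps the sum lay within 1.2 kcal/mol of the barrier at ωB97M-V/def2-TZVP; on a next step of the class allow for as much. For this step the sum is 41.8 kcal/mol and the barrier at ωB97M-V/def2-TZVP 41.3 kcal/mol: 0.5 kcal/mol apart, within the allowance; taken as it is, the barrier at M06-2X/def2-TZVP misses that at ωB97M-V/def2-TZVP by 3.7 kcal/mol; this step is itself among the 143 steps counted.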